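`C/[C:2](N)=[C:7](O)\[C:6](N)=[CH:9]/C`

Study notes, ring closure of an open diene. Read the chain of four carbons from one end: C2 carries a methyl group and an amino group, C7 next to it carries a hydroxyl group, C6 carries an amino group, and C9 at the other end carries a methyl group and a hydrogen. So every carbon of the chain has something on it besides its neighbours in the chain.

As drawn, the reaction is `C/[C:2](N)=[C:7](O)\[C:6](N)=[CH:9]/C>>C[C:2]1(N)[C:7](O)=[C:6](N)[CH:9]1C`.

C2 and C9 are the two ends of the chain, and C2-C9 forms; it is the one new bond, and no bond breaks. C7-C2 drops to a single bond. C7-C6 rises to a double bond. C6-C9 drops to a single bond. The drawn product `C[CH:9]1[C:6](N)=[C:7](O)[C:2]1(C)N` has a four-membered ring. C2 now has four single bonds: to its methyl group, to its amino group, to C7 and to C9.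

The forecaster judged the step to be an electrocyclic closure of the open diene. It reasoned that the amino and hydroxyl groups would conjugate with the whole four-carbon system in the open form. It expected the amino group on C2 to lose that conjugation in the ring. It expected the amino group on C6 and the hydroxyl group on C7 to stay conjugated with the remaining double bond. The forecaster reasoned that the closed ring should therefore lie clearly above the open chain. It concluded that the transition state should resemble the product and come late. The forecaster pictured one continuous motion through a single transition state with no intermediate along the way. It reasoned that the barrier should reflect the price of building a four-membered ring against the loss of the extended conjugation.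

Now the calculation, walked from the reactant end. What follows is electronic energy at B3LYP-D3(BJ)/def2-SVP in the gas phase wherever nothing else is named, with each barrier counted from the minimum at the reactant end of the path. Bond orders are Wiberg bond orders in the IAO basis. The one distance to keep an eye on at each stop is the gap between C2 and C9, the two atoms of the new bond. Take the stop nearest the reactant end.

1% into the stretch of the path in which the bonds change, the electronic energy at B3LYP-D3(BJ)/def2-SVP in the gas phase stands at 21.5 kcal/mol above the minimum at the reactant end of the path; C2-C9 is 2.77 Å long (bond order 0.10).

Next comes the top of the climb. Where along the stretch does the transition state lie? The transition state comes at 53% of the stretch of the path in which the bonds change. What do C2 and C9 look like at that point? 53% into the stretch of the path in which the bonds change, the electronic energy at B3LYP-D3(BJ)/def2-SVP in the gas phase stands at 39.3 kcal/mol above the minimum at the reactant end of the path; C2-C9 is 2.23 Å long (bond order 0.44). And where does the new bond pass the middle of its change? C2-C9 reaches half of its change at 57% of the stretch of the path in which the bonds change. As for the place of the saddle point on the path, the blind forecast that the transition state would be late does not hold: judged by how far the bond changes have come, the transition state is central.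

How high is it? The climb comes out as a 39.3 kcal/mol barrier in electronic energy above the minimum at the reactant end of the path at B3LYP-D3(BJ)/def2-SVP in the gas phase. Beside that stands a 40.8 kcal/mol barrier in electronic energy above the minimum at the reactant end of the path at ωB97M-V/def2-TZVP//B3LYP-D3(BJ)/def2-SVP in the gas phase. For this height, the blind forecast of 40.0 kcal/mol for the barrier in electronic energy above the minimum at the reactant end of the path at B3LYP-D3(BJ)/def2-SVP in the gas phase came out 0.7 kcal/mol too high, which counts as a hit. The blind forecast that the path would run in one stage holds: the path runs in one stage.

One stop remains on the other side of the saddle point. The pair to look at is still C2 and C9.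

99% into the stretch of the path in which the bonds change, the electronic energy at B3LYP-D3(BJ)/def2-SVP in the gas phase stands at 22.6 kcal/mol above the minimum at the reactant end of the path; C2-C9 is 1.65 Å long (bond order 0.87). The point at 99% of that stretch is not the path's end: its energy stands 7.0 kcal/mol above the minimum at the product end of the path. The calculation gives a 15.6 kcal/mol reaction energy in electronic energy between the minima at the two ends of the path at B3LYP-D3(BJ)/def2-SVP in the gas phase.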